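Drawn as `C[Si](C)(C)[C@H:9]1[C:2](=O)[CH:5]=[C:8]1CC#N>>C[Si](C)(C)/[CH:9]=[C:8](\CC#N)[CH:5]=[C:2]=O`, the reactant has a trimethylsilyl group on C9 and a cyanomethyl group on C8. C2 carries the carbonyl oxygen, and C5 carries a single hydrogen. The reactant contains a four-membered ring. Comparing the two sides, C2-C9 breaks, C5-C8 drops to a single bond, C2-C5 rises to a double bond and C8-C9 rises to a double bond. As drawn, from left to right, this step is an electrocyclic ring opening of a cyclobutenone to a vinylketene.

The forecaster reasoned that the silyl group on C9 would donate electrons through its carbon-silicon bond. It expected that group to rotate outward. The barrier should therefore sit below that of the parent ring opening. The forecaster thought the cyanomethyl group would add only a mild inductive pull. The forecaster argued that opening the ring would roughly balance the cost of making a ketene. It expected the silyl group to favour the open form somewhat. The step should then be close to level and slightly uphill.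

Barriers are counted from the reactant at its lowest located minimum; unless something else is named they are given in electronic energy, in the gas phase, at ωB97M-V/def2-TZVP//B3LYP-D3(BJ)/def2-SVP. Bare electronic energy comes first, and the calculation finds a 27.6 kcal/mol barrier in electronic energy above the reactant at its lowest located minimum at ωB97M-V/def2-TZVP//B3LYP-D3(BJ)/def2-SVP in the gas phase. The blind forecast of 26.0 kcal/mol for the barrier in electronic energy above the reactant at its lowest located minimum at ωB97M-V/def2-TZVP//B3LYP-D3(BJ)/def2-SVP in the gas phase came out 1.6 kcal/mol too low, which counts as a hit.

The next kind of energy includes the zero-point term, and the step then has a 25.7 kcal/mol barrier in electronic energy with zero-point energy above the reactant at its lowest located minimum at ωB97M-V/def2-TZVP//B3LYP-D3(BJ)/def2-SVP in the gas phase. Enthalpy places the saddle point at a 25.9 kcal/mol barrier in enthalpy above the reactant at its lowest located minimum at ωB97M-V/def2-TZVP//B3LYP-D3(BJ)/def2-SVP in the gas phase. The harmonic free energy comes to a 24.9 kcal/mol barrier in free energy (harmonic, 1 atm) above the reactant at its lowest located minimum at ωB97M-V/def2-TZVP//B3LYP-D3(BJ)/def2-SVP in the gas phase. Going from electronic energy to free energy (harmonic, 1 atm) at B3LYP-D3(BJ)/def2-SVP in the gas phase lowers the barrier, counted from the reactant at its lowest located minimum, by 2.7 kcal/mol. With low modes after Grimme, the saddle point stands at a 25.3 kcal/mol barrier in free energy (low modes after Grimme, 1 atm) above the reactant at its lowest located minimum at ωB97M-V/def2-TZVP//B3LYP-D3(BJ)/def2-SVP in the gas phase.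

The standard state of a free energy names the reference concentration of each species, given either as a gas pressure or as a molarity for a dissolved species. Moving to the molar standard state gives a 24.9 kcal/mol barrier in free energy (harmonic, 1 M) above the reactant at its lowest located minimum at ωB97M-V/def2-TZVP//B3LYP-D3(BJ)/def2-SVP in the gas phase. The low-mode treatment in that state gives a 25.3 kcal/mol barrier in free energy (low modes after Grimme, 1 M) above the reactant at its lowest located minimum at ωB97M-V/def2-TZVP//B3LYP-D3(BJ)/def2-SVP in the gas phase.

The count can also begin elsewhere. Starting from the end of the path itself, the same saddle point has a 28.1 kcal/mol barrier in electronic energy above the minimum at the reactant end of the path at ωB97M-V/def2-TZVP//B3LYP-D3(BJ)/def2-SVP in the gas phase.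

The step leads to the vinylketene. The step has a 1.1 kcal/mol reaction energy in electronic energy between the minima at the two ends of the path at ωB97M-V/def2-TZVP//B3LYP-D3(BJ)/def2-SVP in the gas phase. The path also shows a -0.7 kcal/mol reaction energy in electronic energy between the minima at the two ends of the path at B3LYP-D3(BJ)/def2-SVP in the gas phase. The reaction has a -0.1 kcal/mol reaction energy in electronic energy between the separate, relaxed molecules of the two sides at ωB97M-V/def2-TZVP//B3LYP-D3(BJ)/def2-SVP in the gas phase. The blind forecast of 1.0 kcal/mol for the reaction energy in electronic energy between the separate, relaxed molecules of the two sides at ωB97M-V/def2-TZVP//B3LYP-D3(BJ)/def2-SVP in the gas phase came out 1.1 kcal/mol too high, which counts as a hit.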